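`CCC[C@H:2]1[CH2:3][O:7][C:9]1=O>>CCC[CH:2]=[CH2:3].O=[C:9]=[O:7]`

`O=[C:9]1[O:7][CH2:3][C@H:2]1OC(F)(F)F>>O=[C:9]=[O:7].FC(F)(F)O[CH:2]=[CH2:3]`

The pair shown is made of two reactions of a single class: from left to right as drawn, a loss of carbon dioxide from a beta-lactone ([2+2] cycloreversion to an alkene) each time.

Same in both: the left-hand side is a single molecule built on a four-membered ring with one ring oxygen and a ring carbonyl. In labels, the ring atoms are C2, C3, O7 and C9, bonded in that order and closed by C2-C9, and C9 is the carbonyl carbon. The right-hand side is two molecules in both: carbon dioxide, holding C9 and O7, and an alkene, holding C2 and C3. Two ring bonds are gone: C2-C9 and C3-O7 both break. What the right-hand side has and the left-hand side has not: C2-C3 rises to a double bond, and O7-C9 rises to a double bond. The changed group is the one on C2. In the propyl member it is a propyl chain, joined to C2 through carbon; in the trifluoromethoxy member it is a trifluoromethoxy group, joined to C2 through its oxygen. On the left-hand side that group sits directly on C2, a ring atom whose bonds change, bonded to C3 and C9. On the right-hand side it sits on C2 as well, now an alkene carbon bonded to the terminal methylene C3.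

Which member has the lower, that is the more negative, reaction energy is said only for differences above 1.0 kcal/mol; the reaction energies compared are electronic ones, from the single level B3LYP-D3(BJ)/def2-SVP; a reaction energy is, for both members, the difference between the separate, relaxed molecules of the two sides, left-hand side subtracted from right-hand side; in the solvent model no structure is relaxed again: reactants and products stand as optimised in the gas phase. In the gas phase the propyl member shows a reaction energy of -9.8 kcal/mol, the trifluoromethoxy member one of -16.7 kcal/mol; the two differ by 6.9 kcal/mol, with the trifluoromethoxy member the lower. In a conductor-like polarizable continuum model of acetonitrile, -6.5 kcal/mol is computed as the reaction energy of the propyl member, -13.5 kcal/mol as that of the trifluoromethoxy member; the difference comes to 7.0 kcal/mol, and the lower value belongs to the trifluoromethoxy member. On paper, the trifluoromethoxy member's reaction forwards and the propyl member's backwards add up to an exchange, whose energy is the trifluoromethoxy member's reaction energy less the propyl member's. Putting the conductor-like model of acetonitrile in place of the gas phase shifts the propyl member's reaction energy by +3.3 kcal/mol and the trifluoromethoxy member's by +3.2 kcal/mol: the difference goes from -6.9 kcal/mol to -7.0 kcal/mol, a change of 0.1 kcal/mol. In this class, where 196 pairs of 106 reactions are counted, the median sizes are 2.7 kcal/mol for the shift of a reaction energy and 0.6 kcal/mol for the change of a difference; in eight pairs out of ten the change stays at 1.0 kcal/mol or less; of 140 pairs with a lower member in the gas phase, that member is still the lower in the conductor-like model of acetonitrile in 120, the other one in none, and the call is too close in 20; that count includes this pair. If the pair is a new one of this class, estimate the difference in the conductor-like model of acetonitrile by the one in the gas phase; eight times out of ten the two lie within 1.0 kcal/mol; of the 140 ranked pairs the ranking survives in 120; one reaction energy alone shifts by 2.7 kcal/mol in the median, at least double the 0.6 kcal/mol of a difference; agreement between the two settings is counted; the accuracy of the continuum model is a separate matter. For this pair the rule is off by 0.1 kcal/mol, a miss within the 1.0 kcal/mol that covers eight pairs in ten; and the trifluoromethoxy member keeps the lower reaction energy from the gas phase to the conductor-like model of acetonitrile.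

How often such an estimate holds was counted on some computed cases of the class; for further cases it may hold less often.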